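`C/[CH:7]=[CH:5]/N.C[C:4](C)=[NH:1]`

Student: Which bonds change in this step, and what margin do I keep on the barrier of a further step like it?

Tutor: At the saddle point the reacting atoms C4, C5, C7 and N1 form a ring of four atoms, in the reaction `C/[CH:7]=[CH:5]/N.C[C:4](C)=[NH:1]>>C[C:4]1(C)[NH:1][C@@H:7](C)[C@@H:5]1N`. A carbon-carbon bond forms, a carbon-nitrogen bond forms, a carbon-carbon double bond becomes a single bond and a carbon-nitrogen double bond becomes a single bond: this pattern the step shares with the other members of its class, steps that start from two molecules, all from a public data set, all recomputed at one level. Membership goes by the changing bonds and by which of them share an atom, not by what else the molecules bear; the largest member has 10 non-hydrogen atoms.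

Take the two molecules in turn. In the alkene `C/[CH:7]=[CH:5]/N`, C7 carries a methyl group and one hydrogen, C5 carries an amino group and one hydrogen, and these two groups are drawn trans across the double bond. In the imine `C[C:4](C)=[NH:1]`, C4 carries two methyl groups and is joined by a double bond to N1, which carries one hydrogen.

Now the changes between the labelled atoms. C4-C5 forms, joining the imine carbon to the alkene carbon with the amino group. N1-C7 forms, joining the imine nitrogen to the alkene carbon with the methyl group. C5-C7 drops to a single bond, and C4-N1 drops to a single bond. The product `C[C@@H:7]1[NH:1][C:4](C)(C)[C@H:5]1N` is a saturated ring closed by the two new bonds, with N1 bearing one hydrogen, C4 two methyl groups, C5 an amino group and one hydrogen, and C7 a methyl group and one hydrogen; C5 and C7 are now stereocentres.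

Both barriers count from the separated molecules, at B3LYP-D3(BJ)/def2-SVP, with geometries and harmonic frequencies of that level, as ideal gases at 298.15 K and 1 atm each; in this class two molecules meet at the saddle point. To reach a free energy of activation the electronic barrier is corrected for zero-point energy, for thermal enthalpy and, through minus the temperature times its change, for entropy. +13.3 kcal/mol: that is the correction of this step, whose barrier is 70.5 kcal/mol in electronic energy and 83.8 kcal/mol in free energy. Two molecules become one unit at the saddle point, so free motion turns into vibration: the entropy term alone comes to +13.8 kcal/mol. 82 steps counted for the class: a median correction of +13.4 kcal/mol, four in five between +12.1 kcal/mol and +14.4 kcal/mol; this step's correction lies inside that range. With 13.4 kcal/mol added, the electronic barrier met the barrier in free energy within 1.3 kcal/mol in at least four of five counted steps; the same serves for a further step of the class. Checked on this step itself: 83.9 kcal/mol from the rule, 83.8 kcal/mol from the calculation, a distance of 0.1 kcal/mol, inside the margin.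

How often such an estimate holds was counted on some computed cases of the class; for further cases it may hold less often.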